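Let's begin with what you can read straight off the drawing. Here is the reaction: `O=[C:2]([CH:7]=[N+:8]=[N-:4])[CH2:3]COc1ccccc1>>[N:4]#[N:8].O=[C:2]=[CH:7][CH2:3]COc1ccccc1`. Take the left side to begin with, and keep track of what each atom is bonded to. C2 is a carbonyl carbon: it carries the oxygen and has two carbon neighbours, C7 and C3. C7 bears one hydrogen and the diazo group, which means it is bonded to N8, and N8 is bonded to the terminal nitrogen N4. As drawn, N8 carries a positive formal charge and N4 a negative one. C3 is a methylene carbon, joined to a further methylene carbon that carries the phenoxy group.

What do you find on the right side? There is a molecule of nitrogen, made of N4 and N8, and there is a ketene. In the ketene, C2 keeps its oxygen and has a double bond to C7. C7 still has its one hydrogen, and it now carries C3 with the rest of the chain, which is drawn unchanged on both sides.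

The step drawn here, read from left to right, is a Wolff rearrangement.

Which bonds have to change? Compare the two sides atom by atom. C7-N8 breaks. C3-C2 breaks as well. C3-C7 forms, and C3 has moved from C2 onto its neighbour C7.

This leaves some questions open. Where on the path does the transition state lie? How high is it? And do these bonds change together, or one after the other?

Before we walk along the path, two conventions. Energies are given in electronic energy at B3LYP-D3(BJ)/def2-SVP in the gas phase, unless something else is named, and a barrier is counted from the minimum at the reactant end of the path. Also, the bond orders are of Wiberg's kind, in the IAO basis.

Now start from the reactant end. Where is the transition state? The transition state lies at 39% of the stretch of the path in which the bonds change, and judged by how far the bond changes have come, the transition state is central.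

Look at the molecule there, and keep your eye on three links: the new contact C3-C7, the bond C3-C2 and the bond C7-N8. At 39% of the stretch of the path in which the bonds change the electronic energy at B3LYP-D3(BJ)/def2-SVP in the gas phase is 43.9 kcal/mol above the minimum at the reactant end of the path, with C3-C7 at 2.22 Å (bond order 0.18), C3-C2 at 1.59 Å (0.80), C7-N8 at 2.20 Å (0.21).

How high is this pass? The step has a barrier in electronic energy above the minimum at the reactant end of the path at B3LYP-D3(BJ)/def2-SVP in the gas phase that comes to 43.9 kcal/mol. Beside it stands a barrier in electronic energy above the minimum at the reactant end of the path at ωB97M-V/def2-TZVP//B3LYP-D3(BJ)/def2-SVP in the gas phase that comes to 33.8 kcal/mol.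

Now for the sequence. Do the bonds move together, or one after the other? Along the path the bonds change in one stage. Within that stage, along the path C3-C7 lags behind C7-N8, and along the path C3-C2 lags behind C7-N8.

Each bond also has its own place on the path, and you can read those places one by one. C7-N8 is half changed at 17% of the stretch of the path in which the bonds change. On the carbon side, C3-C2 is half changed at 61% of that stretch, and C3-C7 is half changed at 64% of that stretch.

And at the transition state itself, how do the links stand against each other? At the transition state, C3-C7 is less advanced than C7-N8, and C7-N8 is further along than C3-C2 at the transition state.

Now look at the same three links once more. At 74% of the stretch of the path in which the bonds change the electronic energy at B3LYP-D3(BJ)/def2-SVP in the gas phase is 26.1 kcal/mol above the minimum at the reactant end of the path, with C3-C7 at 1.85 Å (bond order 0.65), C3-C2 at 1.91 Å (0.29), C7-N8 at 2.69 Å (0.01). The point at 74% of that stretch is not the path's end: its energy stands 49.2 kcal/mol above the minimum at the product end of the path. The step as a whole has a -23.1 kcal/mol reaction energy in electronic energy between the minima at the two ends of the path at B3LYP-D3(BJ)/def2-SVP in the gas phase. On the same geometries the more reliable ωB97M-V/def2-TZVP gives this step a reaction energy of -33.6 kcal/mol.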